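`C[C:5]#[N+:2][S-:1].CC(C)(C)[C:7]#[CH:6]>>CC(C)(C)[c:7]1[c:5](C)[n:2][s:1][cH:6]1`

`C1CC([C:5]#[N+:2][S-:1])C1.CC(C)(C)[C:7]#[CH:6]>>CC(C)(C)[c:7]1[c:5](C2CCC2)[n:2][s:1][cH:6]1`

As drawn, from left to right, either reaction is a 1,3-dipolar cycloaddition of a nitrile sulfide to an alkyne.

One group separates the two structures: the methyl member carries a methyl group on C5 of the nitrile sulfide, and the cyclobutyl member carries a cyclobutyl group on that atom, joined through one ring carbon. The cyclobutyl group is a saturated ring of four carbon atoms. The nitrile sulfide is a chain of C5, N2 and S1, with C5 triply bonded to N2, a formal positive charge on N2 and a formal negative charge on S1. Its partner, the same in both members, is a terminal alkyne: C7 bears a tert-butyl group, C6 bears a hydrogen, and C7-C6 is a triple bond. In each reaction two bonds form, C5-C7 and S1-C6. No bond breaks outright: C5-N2 and C7-C6, drawn triple in the reactants, remain as ring bonds of the product. The varied group stands directly on a reacting atom, C5, one end of the new bond C5-C7. Each product is an uncharged isothiazole, a five-membered ring. Its atoms run S1, N2, C5, C7, C6 and back to S1, with the tert-butyl group on C7 and the hydrogen on C6.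

The numbers compared are barriers at B3LYP-D3(BJ)/def2-SVP in the gas phase; no lower barrier is named where the two lie within 1.0 kcal/mol; the zero of both barriers is the separated molecules; one set of geometries, from B3LYP-D3(BJ)/def2-SVP, serves both kinds of energy, and the harmonic frequencies come from there too; a free energy here means 298.15 K and an ideal gas at 1 atm for every molecule; two freely moving molecules have become one body at the saddle point, which trades translation and rotation for vibration, and the free energy counts this trade where the electronic energy does not.

In electronic energy the calculation gives 12.2 kcal/mol for the methyl member and 11.0 kcal/mol for the cyclobutyl member; the gap is 1.2 kcal/mol, and the lower barrier is the cyclobutyl member's.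

The methyl member comes to a barrier of 24.0 kcal/mol in free energy, the cyclobutyl member to one of 23.8 kcal/mol; at 0.2 kcal/mol apart the two are too close to call.

The methyl member's barrier moves by +11.8 kcal/mol from electronic energy to free energy, the cyclobutyl member's by +12.8 kcal/mol; the cyclobutyl member's barrier less the methyl member's makes a gap of -1.2 kcal/mol before the change and of -0.2 kcal/mol after, a move of 1.0 kcal/mol.

Over 343 counted pairs, made of 273 reactions of this class, the same change of the kind of energy moves a barrier by 11.8 kcal/mol in the median and a pair's gap by 0.4 kcal/mol, sizes without sign; eight of ten gaps move by 1.0 kcal/mol or less; among the 116 pairs with a called gap in electronic energy the order is the same in free energy for 84, the other way round for none and too close to call for 32; the count takes in this pair too.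

With a further pair of the class in view, the gap in electronic energy carries over to free energy as it is, within 1.0 kcal/mol in eight cases of ten; a barrier by itself moves by 11.8 kcal/mol in the median, at least twice as far as a gap (0.4 kcal/mol); what is counted is what the change of the kind of energy does to a pair's gap, not the error of the harmonic treatment.

Worked on this pair: a move of 1.0 kcal/mol, within the allowance of 1.0 kcal/mol; the pair's order, called in electronic energy, comes too close to call in free energy.

How often such an estimate holds was counted on some computed cases of the class; for further cases it may hold less often.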